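Student: This four-membered ring can split in two ways, so how do I compare them?

Tutor: Which pair of ring bonds comes apart at the lower barrier? Let us take that slowly, and begin with the drawing, before any energy. The molecule is `O=[C:8]1[CH2:2][C@@:3](c2ccccc2)(c2ccc(F)cc2)[O:5]1`, drawn with a ring of four atoms. Walk around it: C8 carries the carbonyl oxygen, C2 is the methylene carbon, C3 bears a phenyl ring and a fluorophenyl ring, and O5 links C3 back to C8. Each path breaks two opposite ring bonds and leaves the other two in place, and the molecule ends as two fragments.

Here is the loss of carbon dioxide: `O=[C:8]1[CH2:2][C@@:3](c2ccccc2)(c2ccc(F)cc2)[O:5]1>>O=[C:8]=[O:5].Fc1ccc([C:3](c2ccccc2)=[CH2:2])cc1`. On this path C2-C8 breaks and C3-O5 breaks, while C2-C3 rises to a double bond and O5-C8 rises to a double bond. The small fragment keeps C8, O5 and the carbonyl oxygen, and the large one keeps C2, C3 and both aromatic rings.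

Here is the loss of a ketene: `O=[C:8]1[CH2:2][C@:3](c2ccccc2)(c2ccc(F)cc2)[O:5]1>>O=[C:8]=[CH2:2].Fc1ccc([C:3](c2ccccc2)=[O:5])cc1`. The reactant is drawn here as the mirror image of the one above, but either enantiomer can take either path. The roles of the ring bonds swap. Now C2-C3 breaks and O5-C8 breaks, while C2-C8 rises to a double bond and C3-O5 rises to a double bond. The small fragment keeps C2, C8 and the carbonyl oxygen, and the large one keeps C3, O5 and both aromatic rings.

That leaves three questions open. How far has each breaking bond gone at its transition state? How high does each transition state stand? And how do the two paths differ in the way their bonds move?

We need a measure for the first question, and the bond orders are of Wiberg's kind, in the IAO basis, at B3LYP-D3(BJ)/def2-SVP. Take the loss of carbon dioxide: C2-C8 stands at 25% of its change in bond order at the transition state of the loss of carbon dioxide path, and C3-O5 stands at 85% of its change in bond order. Turn to the loss of a ketene, with its own pair of ring bonds: C2-C3 stands at 67% of its change in bond order at the transition state of the loss of a ketene path, and O5-C8 stands at 30% of its change in bond order.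

Now the heights, and a word on how they are counted: barriers are counted from the reactant at its lowest located minimum; unless something else is named they are given in electronic energy, in the gas phase, at ωB97M-V/def2-TZVP//B3LYP-D3(BJ)/def2-SVP. Both paths share that zero, so their barriers can be set directly side by side. In the calculation, going from the loss of a ketene path to the loss of carbon dioxide path lowers the barrier in electronic energy above the reactant at its lowest located minimum at ωB97M-V/def2-TZVP//B3LYP-D3(BJ)/def2-SVP in the gas phase by 16.6 kcal/mol, from 50.6 kcal/mol to 34.0 kcal/mol. That gives the verdict on our opening question: the loss of carbon dioxide path is favoured over the loss of a ketene path, of the paths computed.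

What about the two sides of each reaction, once the fragments stand apart? The reaction energy in electronic energy between the separate, relaxed molecules of the two sides at ωB97M-V/def2-TZVP//B3LYP-D3(BJ)/def2-SVP in the gas phase on the loss of carbon dioxide path, -10.7 kcal/mol, is lower than that on the loss of a ketene path, 24.8 kcal/mol.

Next, what sets the two transition states apart? Start with how much bond change each has made: the mean share of their change in bond order that the two breaking bonds have made at the transition state of the loss of a ketene path, 49%, is smaller than that at the transition state of the loss of carbon dioxide path, 55%. Where do they lie along their paths? The transition state is central in both paths. How evenly do the two breaking bonds move on each path? The synchronicity at the transition state of the loss of carbon dioxide path, 0.46, is smaller than that at the transition state of the loss of a ketene path, 0.62. And which bond is in front on each path? At the transition state of the loss of carbon dioxide path, C2-C8 is less advanced than C3-O5, and at the transition state of the loss of a ketene path, C2-C3 is further along than O5-C8.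

Take one last look at the two barriers: the barrier in electronic energy above the reactant at its lowest located minimum at B3LYP-D3(BJ)/def2-SVP in the gas phase on the loss of a ketene path, 41.6 kcal/mol, is higher than that on the loss of carbon dioxide path, 26.6 kcal/mol.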